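I start with the atoms that react. One partner is the same in every member: `C/[N+:2]([CH2-:4])=[CH:6]\C#N`. Its nitrogen N2 carries a methyl group and the formal positive charge. C4 is a methylene end with the formal negative charge. C6 bears one hydrogen and a cyano group. The other partner is a terminal alkyne, for the ethoxy member `CCO[C:9]#[CH:5]`. C5 is its end carbon and bears hydrogen in all twelve members. C9 is the inner carbon and bears the group that varies.

Now the change itself. For the ethoxy member the step reads `C/[N+:2]([CH2-:4])=[CH:6]\C#N.CCO[C:9]#[CH:5]>>CCO[C:9]1=[CH:5][CH2:4][N:2](C)[C@H:6]1C#N`. Two bonds form: C6-C9 and C4-C5. C9-C5 drops to a double bond, and N2-C6 drops to a single bond. The product `CCO[C:9]1=[CH:5][CH2:4][N:2](C)[C@H:6]1C#N` holds a ring of five atoms, one nitrogen and four carbons. In every member the labels tie C9 to C6 and C5 to C4. The varied group thus sits directly on a reacting atom. In the product it stands on the ring double bond, next to the carbon with the cyano group.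

What differs? I sort the groups by the atom that joins them to C9. Oxygen does this in the ethoxy member. Sulfur does it in the methylthio member, `[CH:5]#[C:9]SC`. A halogen stands directly on C9 in the bromo member and the chloro member. Silicon stands there in the trimethylsilyl member, `[CH:5]#[C:9][Si](C)(C)C`, with three methyl groups on it. Carbon does the job in the other seven: cyano, ethyl, trifluoromethyl, methyl, tert-butyl, methoxymethyl and cyclopropyl. The cyano member has a product with two cyano groups, `C[N:2]1[CH2:4][CH:5]=[C:9](C#N)[C@H:6]1C#N`, one on C6 and one on C9.

So two questions are open. How high is the climb for each member? And what else changes from member to member along with it?

I need energies now, and energies are given in electronic energy at ωB97M-V/def2-TZVP//B3LYP-D3(BJ)/def2-SVP in the gas phase, unless something else is named, and a barrier is counted from the separated molecules. I set the members side by side in pairs, each counted once. Oxygen and sulfur come up together. The barrier in electronic energy above the separated molecules at ωB97M-V/def2-TZVP//B3LYP-D3(BJ)/def2-SVP in the gas phase for the methylthio member, 0.1 kcal/mol, is lower than that for the ethoxy member, 2.0 kcal/mol. Next I put a halogen beside a group joined through carbon. The barrier in electronic energy above the separated molecules at ωB97M-V/def2-TZVP//B3LYP-D3(BJ)/def2-SVP in the gas phase for the cyano member, 0.1 kcal/mol, is lower than that for the bromo member, 2.1 kcal/mol. Then silicon meets a plain chain of two carbons. The barrier in electronic energy above the separated molecules at ωB97M-V/def2-TZVP//B3LYP-D3(BJ)/def2-SVP in the gas phase for the trimethylsilyl member, -0.2 kcal/mol, is lower than that for the ethyl member, 2.6 kcal/mol. The trifluoromethyl group has three fluorine atoms on its attached carbon, and the methyl group has three hydrogen atoms on its carbon. The barrier in electronic energy above the separated molecules at ωB97M-V/def2-TZVP//B3LYP-D3(BJ)/def2-SVP in the gas phase for the methyl member, 3.3 kcal/mol, is higher than that for the trifluoromethyl member, -1.7 kcal/mol. The tert-butyl group has three methyl groups on its attached carbon, and the methoxymethyl group has an oxygen on its attached carbon. The barrier in electronic energy above the separated molecules at ωB97M-V/def2-TZVP//B3LYP-D3(BJ)/def2-SVP in the gas phase for the tert-butyl member, 2.8 kcal/mol, is higher than that for the methoxymethyl member, 0.7 kcal/mol. That leaves a ring carbon and a chlorine on C9. The barrier in electronic energy above the separated molecules at ωB97M-V/def2-TZVP//B3LYP-D3(BJ)/def2-SVP in the gas phase for the cyclopropyl member, 2.4 kcal/mol, and that for the chloro member, 2.6 kcal/mol, are about the same. Across all twelve I have a range of 5.0 kcal/mol between the lowest and the highest value of the barrier in electronic energy above the separated molecules at ωB97M-V/def2-TZVP//B3LYP-D3(BJ)/def2-SVP in the gas phase in the series.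

I test one quantity at a time. The reaction energy comes up now. In rising order of the reaction energy in electronic energy between the separate, relaxed molecules of the two sides at ωB97M-V/def2-TZVP//B3LYP-D3(BJ)/def2-SVP in the gas phase: the ethoxy member, -87.4 kcal/mol; the chloro member, -83.6 kcal/mol, and the trifluoromethyl member, -83.4 kcal/mol, and the bromo member, -83.0 kcal/mol, about the same; the methoxymethyl member, -79.7 kcal/mol, and the cyano member, -79.1 kcal/mol, and the methylthio member, -78.9 kcal/mol, about the same; the cyclopropyl member, -77.8 kcal/mol, and the ethyl member, -77.7 kcal/mol, and the tert-butyl member, -77.1 kcal/mol, and the methyl member, -77.0 kcal/mol, about the same; the trimethylsilyl member, -71.2 kcal/mol. Does the reaction energy go along with the barrier here? Among the twelve members, in twenty-two of the thirty-nine pairs that differ in both, the lower barrier in electronic energy above the separated molecules at ωB97M-V/def2-TZVP//B3LYP-D3(BJ)/def2-SVP in the gas phase goes with the lower reaction energy between the separate, relaxed molecules of the two sides, in the other seventeen with the higher: the two do not go one way together; in two further pairs the barrier differs though the reaction energy does not.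

My next subject is the pair of new bonds. Here the charges are IAO charges and the bond orders are of Wiberg's kind, in the IAO basis, at B3LYP-D3(BJ)/def2-SVP. The transition state is early in all twelve members. How far have C6-C9 and C4-C5 come in the ethoxy member? The two forming bonds have made 20% of their change in bond order on average at the transition state of the ethoxy member. And how evenly do they share the change? At the transition state of the ethoxy member, C6-C9 and C4-C5 are about equally far along, and the optimised structure has a synchronicity of 1.00 at the transition state of the ethoxy member. I turn to the chloro member. C4-C5 and C6-C9 are about equally far along at the transition state of the chloro member, with a synchronicity of 0.95 at the transition state of the chloro member. Then the cyano member, with its second cyano group. The two forming bonds have made 14% of their change in bond order on average at the transition state of the cyano member, and it carries a synchronicity of 0.70 at the transition state of the cyano member.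

Now the atoms themselves. C9 bears the varied group, and I look at it in the two members joined through oxygen and silicon. The calculation places a charge of 0.13 e on C9 at the transition state of the ethoxy member and a charge of -0.34 e on C9 at the transition state of the trimethylsilyl member.

C5 is the alkyne carbon with hydrogen on it, one bond away from the varied group's carbon. I take its charge across all twelve. In rising order of the charge on C5 at the transition state: the ethoxy member, -0.38 e; the cyclopropyl member, -0.28 e, and the ethyl member, -0.28 e, and the methylthio member, -0.28 e, and the chloro member, -0.27 e, and the methyl member, -0.27 e, and the tert-butyl member, -0.27 e, and the bromo member, -0.26 e, and the methoxymethyl member, -0.26 e, about the same; the trimethylsilyl member, -0.22 e; the trifluoromethyl member, -0.19 e, and the cyano member, -0.17 e, about the same. Does the charge on C5 at the transition state go along with the barrier? Among the twelve members, in twenty-six of the twenty-seven pairs that differ in both, the lower barrier in electronic energy above the separated molecules at ωB97M-V/def2-TZVP//B3LYP-D3(BJ)/def2-SVP in the gas phase goes with the less negative charge on C5 at the transition state, in the other one with the more negative; in fourteen further pairs the barrier differs though that charge does not.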